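`C[C:3](=[O:1])[C@H:8](c1ccncc1)[SiH3:9]`

As a synthetic chemist I look first at what hangs on the reacting carbons. C8 bears a hydrogen, a silyl group whose silicon, Si9, carries only hydrogens, and a pyridine ring joined through the carbon opposite its nitrogen. Next to it stands the carbonyl carbon C3, which carries a methyl group and the oxygen O1.

The reaction as drawn is `C[C:3](=[O:1])[C@H:8](c1ccncc1)[SiH3:9]>>C/[C:3]([O:1][SiH3:9])=[CH:8]/c1ccncc1`.

As drawn, from left to right, this step is a 1,3-shift of a silyl group from carbon to oxygen.

Si9-C8 breaks and Si9-O1 forms in the same step. C8-C3 rises to a double bond, and C3-O1 drops to a single bond.

The forecaster pictured silicon bridging C8 and O1 in a single move. It reasoned that C8 should take on partial carbanion character as silicon leaves. It thought the pyridine ring should spread that charge toward its nitrogen and ease the climb. The forecaster judged that the small silyl group should reach the bridging geometry easily. The forecaster argued that the new silicon-oxygen bond should be much stronger than the silicon-carbon bond it replaces. It expected this to outweigh the swap of the carbonyl pi bond for a weaker carbon-carbon pi bond. It also expected conjugation with the pyridine ring and donation from oxygen to help the product. The step should then run clearly downhill.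

Before any figure, the ground rules: what follows is electronic energy at ωB97M-V/def2-TZVP on geometries from B3LYP-D3(BJ)/def2-SVP in the gas phase wherever nothing else is named, with each barrier counted from the reactant at its lowest located minimum.

For the climb itself, the calculation finds a 27.7 kcal/mol barrier in electronic energy above the reactant at its lowest located minimum at ωB97M-V/def2-TZVP//B3LYP-D3(BJ)/def2-SVP in the gas phase.

The blind forecast of 30.0 kcal/mol for the barrier in electronic energy above the reactant at its lowest located minimum at ωB97M-V/def2-TZVP//B3LYP-D3(BJ)/def2-SVP in the gas phase was 2.3 kcal/mol too high.

Going through the kinds of energy, the next stop is a 27.3 kcal/mol barrier in electronic energy with zero-point energy above the reactant at its lowest located minimum at ωB97M-V/def2-TZVP//B3LYP-D3(BJ)/def2-SVP in the gas phase. After that stands a 26.8 kcal/mol barrier in enthalpy above the reactant at its lowest located minimum at ωB97M-V/def2-TZVP//B3LYP-D3(BJ)/def2-SVP in the gas phase. Then comes a 28.2 kcal/mol barrier in free energy (harmonic, 1 atm) above the reactant at its lowest located minimum at ωB97M-V/def2-TZVP//B3LYP-D3(BJ)/def2-SVP in the gas phase, and the change of standard state brings a 28.2 kcal/mol barrier in free energy (harmonic, 1 M) above the reactant at its lowest located minimum at ωB97M-V/def2-TZVP//B3LYP-D3(BJ)/def2-SVP in the gas phase.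

The treatment of low modes after Grimme gives each vibration an entropy between that of a harmonic oscillator and that of a free rotor, closer to the rotor the softer the vibration, while zero-point energy and enthalpy stay harmonic. With that treatment the calculation has a 27.8 kcal/mol barrier in free energy (low modes after Grimme, 1 atm) above the reactant at its lowest located minimum at ωB97M-V/def2-TZVP//B3LYP-D3(BJ)/def2-SVP in the gas phase, and the other standard state brings a 27.8 kcal/mol barrier in free energy (low modes after Grimme, 1 M) above the reactant at its lowest located minimum at ωB97M-V/def2-TZVP//B3LYP-D3(BJ)/def2-SVP in the gas phase.

Now for other methods on the same structures. On the geometries optimised at B3LYP-D3(BJ)/def2-SVP, the saddle point's and those of the minima on both sides, the barrier in electronic energy above the reactant at its lowest located minimum in the gas phase comes to 30.6 kcal/mol at B3LYP-D3(BJ)/def2-SVP, 28.5 kcal/mol at B3LYP-D3(BJ)/def2-TZVP, 29.8 kcal/mol at M06-2X/6-31G(d), 32.7 kcal/mol at ωB97X-D/def2-SVP and 27.7 kcal/mol at ωB97M-V/def2-TZVP.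

Staying with one functional, in electronic energy in the gas phase, the change from B3LYP-D3(BJ)/def2-SVP to B3LYP-D3(BJ)/def2-TZVP//B3LYP-D3(BJ)/def2-SVP lowers the barrier, counted from the reactant at its lowest located minimum, by 2.1 kcal/mol. Keeping the basis set, in electronic energy in the gas phase, the change from B3LYP-D3(BJ)/def2-SVP to ωB97X-D/def2-SVP//B3LYP-D3(BJ)/def2-SVP raises the barrier, counted from the reactant at its lowest located minimum, by 2.1 kcal/mol. Switching both functional and basis set, in electronic energy in the gas phase, the change from B3LYP-D3(BJ)/def2-SVP to M06-2X/6-31G(d)//B3LYP-D3(BJ)/def2-SVP moves the barrier, counted from the reactant at its lowest located minimum, by 0.8 kcal/mol, which counts as about the same.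

Solvent comes last. For acetonitrile, going from the gas phase to a conductor-like polarizable continuum model of acetonitrile at B3LYP-D3(BJ)/def2-SVP, in electronic energy, moves the barrier, counted from the reactant at its lowest located minimum, by 0.0 kcal/mol, which counts as about the same, and going from the gas phase to the SMD (solvation model based on density) continuum model of acetonitrile at B3LYP-D3(BJ)/def2-SVP, in electronic energy, moves the barrier, counted from the reactant at its lowest located minimum, by 0.4 kcal/mol, which counts as about the same. For toluene, going from the gas phase to a conductor-like polarizable continuum model of toluene at B3LYP-D3(BJ)/def2-SVP, in electronic energy, moves the barrier, counted from the reactant at its lowest located minimum, by 0.0 kcal/mol, which counts as about the same, and going from the gas phase to the SMD (solvation model based on density) continuum model of toluene at B3LYP-D3(BJ)/def2-SVP, in electronic energy, moves the barrier, counted from the reactant at its lowest located minimum, by 0.1 kcal/mol, which counts as about the same.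

The step ends on a reaction energy in electronic energy between the minima at the two ends of the path at ωB97M-V/def2-TZVP//B3LYP-D3(BJ)/def2-SVP in the gas phase that comes to -9.9 kcal/mol. The same two ends also show a reaction energy in electronic energy between the minima at the two ends of the path at B3LYP-D3(BJ)/def2-SVP in the gas phase that comes to -9.1 kcal/mol. The calculation also has a reaction energy in electronic energy between the separate, relaxed molecules of the two sides at ωB97M-V/def2-TZVP//B3LYP-D3(BJ)/def2-SVP in the gas phase that comes to -10.1 kcal/mol.

The blind forecast of -12.0 kcal/mol for the reaction energy in electronic energy between the separate, relaxed molecules of the two sides at ωB97M-V/def2-TZVP//B3LYP-D3(BJ)/def2-SVP in the gas phase was 1.9 kcal/mol too low, which counts as a hit.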